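`N#CC[C:8](CCCC/[CH:1]=[CH:5]/[CH:4]=[CH2:7])=[CH2:3]`

We have two bonds to make, C7-C3 and C1-C8, and we read them off the step on the board: `N#CC[C:8](CCCC/[CH:1]=[CH:5]/[CH:4]=[CH2:7])=[CH2:3]>>N#CC[C@:8]12CCCC[C@H:1]1[CH:5]=[CH:4][CH2:7][CH2:3]2`. Nothing on this drawing breaks outright. C7-C4, C5-C1 and C3-C8 each drop to a single bond, and C4-C5 rises to a double bond. In the reactant, C1, C5, C4 and C7 make up the conjugated chain, C8 and C3 make up the separate alkene, and four methylene groups link C1 to C8. C8 also carries a methylene that bears the cyano group. The product as drawn holds two six-membered rings that share one bond. As drawn, from left to right, this step is an intramolecular Diels-Alder reaction. The two rings meet at C1-C8, and the optimised saddle point has a cis ring fusion.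

How high does that saddle point stand above the reactant? What do we mean by its height, when one saddle point can be quoted in several kinds of energy? And what do other levels make of the same geometries?

We begin with a convention: unless something else is named, an energy here is an electronic energy at ωB97M-V/def2-TZVP on geometries from B3LYP-D3(BJ)/def2-SVP in the gas phase, and a barrier is counted from the reactant at its lowest located minimum. Starting from the bare electronic energy, the calculation gives a barrier in electronic energy above the reactant at its lowest located minimum at ωB97M-V/def2-TZVP//B3LYP-D3(BJ)/def2-SVP in the gas phase that comes to 33.5 kcal/mol. With zero-point energy included, we come to a barrier in electronic energy with zero-point energy above the reactant at its lowest located minimum at ωB97M-V/def2-TZVP//B3LYP-D3(BJ)/def2-SVP in the gas phase that comes to 34.2 kcal/mol. Beside it we note that going from electronic energy to electronic energy with zero-point energy at B3LYP-D3(BJ)/def2-SVP in the gas phase moves the barrier, counted from the reactant at its lowest located minimum, by 0.7 kcal/mol, which counts as about the same. The next kind on the board is enthalpy, where we read a barrier in enthalpy above the reactant at its lowest located minimum at ωB97M-V/def2-TZVP//B3LYP-D3(BJ)/def2-SVP in the gas phase that comes to 32.9 kcal/mol. We note as well that going from electronic energy to enthalpy at B3LYP-D3(BJ)/def2-SVP in the gas phase moves the barrier, counted from the reactant at its lowest located minimum, by 0.6 kcal/mol, which counts as about the same.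

The free energy of activation is the free-energy gap between the saddle point and the reactant, the quantity on which a rate constant depends exponentially. The harmonic treatment of all modes brings us to a barrier in free energy (harmonic, 1 atm) above the reactant at its lowest located minimum at ωB97M-V/def2-TZVP//B3LYP-D3(BJ)/def2-SVP in the gas phase that comes to 36.8 kcal/mol. For the same kind of energy, going from electronic energy to free energy (harmonic, 1 atm) at B3LYP-D3(BJ)/def2-SVP in the gas phase raises the barrier, counted from the reactant at its lowest located minimum, by 3.3 kcal/mol. The treatment of the low modes is the next entry, with a barrier in free energy (low modes after Grimme, 1 atm) above the reactant at its lowest located minimum at ωB97M-V/def2-TZVP//B3LYP-D3(BJ)/def2-SVP in the gas phase that comes to 35.9 kcal/mol. Here going from electronic energy to free energy (low modes after Grimme, 1 atm) at B3LYP-D3(BJ)/def2-SVP in the gas phase raises the barrier, counted from the reactant at its lowest located minimum, by 2.4 kcal/mol. Now we turn to the standard state, and the harmonic treatment carries a barrier in free energy (harmonic, 1 M) above the reactant at its lowest located minimum at ωB97M-V/def2-TZVP//B3LYP-D3(BJ)/def2-SVP in the gas phase that comes to 36.8 kcal/mol. The treatment with low modes after Grimme carries a barrier in free energy (low modes after Grimme, 1 M) above the reactant at its lowest located minimum at ωB97M-V/def2-TZVP//B3LYP-D3(BJ)/def2-SVP in the gas phase that comes to 35.9 kcal/mol.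

Now we hold the structures still and let the method vary. Side by side, with the saddle point and the minima on both sides kept as optimised at B3LYP-D3(BJ)/def2-SVP, the barrier in electronic energy above the reactant at its lowest located minimum in the gas phase comes to 28.6 kcal/mol at B3LYP-D3(BJ)/def2-SVP, 26.9 kcal/mol at PBE0-D3(BJ)/def2-SVP, 28.4 kcal/mol at PBE0-D3(BJ)/def2-TZVP, 34.7 kcal/mol at ωB97X-D/def2-TZVP and 33.5 kcal/mol at ωB97M-V/def2-TZVP. We take the shifts one at a time. To begin with, in electronic energy in the gas phase, the change from B3LYP-D3(BJ)/def2-SVP to PBE0-D3(BJ)/def2-SVP//B3LYP-D3(BJ)/def2-SVP lowers the barrier, counted from the reactant at its lowest located minimum, by 1.7 kcal/mol. Next, in electronic energy in the gas phase, the change from B3LYP-D3(BJ)/def2-SVP to PBE0-D3(BJ)/def2-TZVP//B3LYP-D3(BJ)/def2-SVP moves the barrier, counted from the reactant at its lowest located minimum, by 0.1 kcal/mol, which counts as about the same. Finally, in electronic energy in the gas phase, the change from B3LYP-D3(BJ)/def2-SVP to ωB97X-D/def2-TZVP//B3LYP-D3(BJ)/def2-SVP raises the barrier, counted from the reactant at its lowest located minimum, by 6.1 kcal/mol.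

Where does the step lead? The calculation finds a -37.7 kcal/mol reaction energy in electronic energy between the minima at the two ends of the path at B3LYP-D3(BJ)/def2-SVP in the gas phase. The same path shows a -40.6 kcal/mol reaction energy in electronic energy between the minima at the two ends of the path at ωB97M-V/def2-TZVP//B3LYP-D3(BJ)/def2-SVP in the gas phase.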